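Question: for the silyl shift that turns `COC[C@H:9]([C:7](C)=[O:4])[Si:2](C)(C)C` into `COC/[CH:9]=[C:7](\C)[O:4][Si:2](C)(C)C`, which numbers can all be quoted as the barrier of its one saddle point?

Answer. Begin with the bonds. Si2-O4 forms and Si2-C9 breaks, so the trimethylsilyl group leaves carbon and ends on the carbonyl oxygen. In the drawn structures C9-C7 rises to a double bond and C7-O4 drops to a single bond. Silicon, C9, C7 and O4 are the four atoms that take part, and all belong to one molecule. How high is the saddle point above the reactant, and how does the figure depend on the kind of energy, on the level of theory and on the medium?

A convention comes in ahead of any figure: what follows is electronic energy at ωB97M-V/def2-TZVP on geometries from B3LYP-D3(BJ)/def2-SVP in the gas phase wherever nothing else is named, with each barrier counted from the reactant at its lowest located minimum. Under that convention the calculation finds a 30.4 kcal/mol barrier in electronic energy above the reactant at its lowest located minimum at ωB97M-V/def2-TZVP//B3LYP-D3(BJ)/def2-SVP in the gas phase.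

Now the kind of energy, one correction at a time. With the vibrational ground states included, the same saddle point stands at a 29.3 kcal/mol barrier in electronic energy with zero-point energy above the reactant at its lowest located minimum at ωB97M-V/def2-TZVP//B3LYP-D3(BJ)/def2-SVP in the gas phase. The enthalpy of activation is the difference in heat content between saddle point and reactant, that is, the electronic energy plus zero-point and thermal terms. Its computed value is a 29.0 kcal/mol barrier in enthalpy above the reactant at its lowest located minimum at ωB97M-V/def2-TZVP//B3LYP-D3(BJ)/def2-SVP in the gas phase. Next in the series comes a 29.1 kcal/mol barrier in free energy (harmonic, 1 atm) above the reactant at its lowest located minimum at ωB97M-V/def2-TZVP//B3LYP-D3(BJ)/def2-SVP in the gas phase. As for the size of this correction, going from electronic energy to free energy (harmonic, 1 atm) at B3LYP-D3(BJ)/def2-SVP in the gas phase lowers the barrier, counted from the reactant at its lowest located minimum, by 1.2 kcal/mol. What does the other treatment of the soft vibrations do to that shift? Here going from electronic energy to free energy (low modes after Grimme, 1 atm) at B3LYP-D3(BJ)/def2-SVP in the gas phase moves the barrier, counted from the reactant at its lowest located minimum, by 0.9 kcal/mol, which counts as about the same.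

Now the level of theory, on unchanged geometries: with the saddle point and the minima on both sides kept as optimised at B3LYP-D3(BJ)/def2-SVP, the barrier in electronic energy above the reactant at its lowest located minimum in the gas phase comes to 33.7 kcal/mol at B3LYP-D3(BJ)/def2-SVP, 31.5 kcal/mol at B3LYP/6-31G(d), 32.3 kcal/mol at PBE0-D3(BJ)/def2-SVP, 34.9 kcal/mol at ωB97X-D/def2-SVP and 30.4 kcal/mol at ωB97M-V/def2-TZVP. Each level can also be set against the one that supplied the geometries. To begin the series, going from B3LYP-D3(BJ)/def2-SVP to B3LYP/6-31G(d)//B3LYP-D3(BJ)/def2-SVP, in electronic energy in the gas phase, lowers the barrier, counted from the reactant at its lowest located minimum, by 2.2 kcal/mol. Next, going from B3LYP-D3(BJ)/def2-SVP to PBE0-D3(BJ)/def2-SVP//B3LYP-D3(BJ)/def2-SVP, in electronic energy in the gas phase, lowers the barrier, counted from the reactant at its lowest located minimum, by 1.4 kcal/mol. Then, going from B3LYP-D3(BJ)/def2-SVP to ωB97X-D/def2-SVP//B3LYP-D3(BJ)/def2-SVP, in electronic energy in the gas phase, raises the barrier, counted from the reactant at its lowest located minimum, by 1.2 kcal/mol.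

The medium comes next. For acetonitrile, going from the gas phase to the SMD (solvation model based on density) continuum model of acetonitrile at B3LYP-D3(BJ)/def2-SVP, in electronic energy, moves the barrier, counted from the reactant at its lowest located minimum, by 0.7 kcal/mol, which counts as about the same. For toluene, going from the gas phase to the SMD (solvation model based on density) continuum model of toluene at B3LYP-D3(BJ)/def2-SVP, in electronic energy, moves the barrier, counted from the reactant at its lowest located minimum, by 0.3 kcal/mol, which counts as about the same.

What remains is the standard state, and with it the answer closes on a 29.4 kcal/mol barrier in free energy (low modes after Grimme, 1 M) above the reactant at its lowest located minimum at ωB97M-V/def2-TZVP//B3LYP-D3(BJ)/def2-SVP in the gas phase.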